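Notes to self: groups at the reacting atoms, straight off the drawing: `COC(=O)[c:6]1c(=O)o[cH:7][cH:9][cH:1]1.CC(=O)O[CH:3]=[CH2:2]>>COC(=O)[C@:6]12C(=O)O[C@H:7]([CH:9]=[CH:1]1)[CH2:2][C@@H:3]2OC(C)=O`. The step drawn here, read from left to right, is a Diels-Alder reaction of a 2-pyrone with an alkene.

C6 is the ring carbon carrying the methyl ester group, and its ring neighbours are the lactone carbonyl carbon and C1. C7 is the other end of the reacting stretch: it carries one hydrogen and is bonded directly to the ring oxygen. Between them lie C1 and C9, each a ring carbon with one hydrogen, joined in the order C6, C1, C9, C7. With localised bonds drawn in, the ring has its double bonds at C6-C1 and C9-C7, and C1-C9 is single. The alkene is vinyl acetate: C3 carries the acetate oxygen and one hydrogen, and C2 is the methylene end.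

The labels give the pairing: C6 goes with C3, and C7 goes with C2. Two bonds form, C6-C3 and C7-C2. C3-C2 drops to a single bond, C6-C1 and C9-C7 each drop to a single bond, and C1-C9 rises to a double bond.

New in the product is a six-membered carbocycle, closed by those two bonds and bridged across C6 and C7 by the lactone unit. C6 now bears four carbons and no hydrogen, C7 bears the ring oxygen and one hydrogen, C3 bears the acetate oxygen and one hydrogen, and C2 is a ring methylene.

In this class two molecules meet at the saddle point; level, geometries and harmonic frequencies: B3LYP-D3(BJ)/def2-SVP, gas phase; both barriers count from the separated molecules. The zero-point energy is the vibrational energy left at absolute zero; the saddle point's share less the starting point's is added to the electronic barrier. This step has an electronic barrier of 9.7 kcal/mol; with zero-point energy it stands at 11.3 kcal/mol: a correction of +1.6 kcal/mol. The class is counted over 180 steps: their median correction is +1.5 kcal/mol, and four in five of them fall between +1.3 kcal/mol and +1.7 kcal/mol; the step told here lies inside that range. A margin of 0.2 kcal/mol around the electronic barrier plus 1.5 kcal/mol took in at least four in five of these steps: keep it for a further step. On this step the rule predicts 11.2 kcal/mol, the calculation finds 11.3 kcal/mol, 0.1 kcal/mol away, inside the margin.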